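`[CH:3]#[N+:6][NH-:5].CN(C)C(=O)[C:8](C)=[CH2:4]`

The bonds change within a ring of five atoms at the transition state: C3, N6 and N5 from one partner, C8 and C4 from the other. The three-atom partner is `[CH:3]#[N+:6][NH-:5]`, a chain in which the terminal carbon C3 is drawn with a triple bond to N6, N6 carries a formal positive charge, and the terminal N5 carries one hydrogen and a formal negative charge. The two-atom partner is `CN(C)C(=O)[C:8](C)=[CH2:4]`, an alkene whose C4 is a methylene end and whose C8 bears both a methyl group and the dimethylamide group. The product, `CN(C)C(=O)[C@@:8]1(C)[NH:5][N:6]=[CH:3][CH2:4]1`, is a five-membered heterocycle in which every one of these atoms has found a place.

Reading reactants against product gives the list of changes. C3-C4 forms, joining the carbon end of the chain to the methylene end of the alkene. N5-C8 forms, joining the nitrogen end to the substituted alkene carbon, which becomes a stereocentre bearing four different groups. Within the chain, C3-N6 drops to a double bond as drawn. Within the alkene, C4-C8 drops to a single bond.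

The drawn structures leave several things open. How far apart do the ends of the two partners stand where the bond changes start, and what is the energy there? Where on the path does the transition state lie, and how high is it? Does the ring close in one stage or in two? What remains to be done at the product end?

Two conventions are needed for the walk along the path. As to bonding, bond orders are Wiberg bond orders in the IAO basis. As to energies, unless something else is named, an energy here is an electronic energy at B3LYP-D3(BJ)/def2-SVP in the gas phase, and a barrier is counted from the complex of the two partners.

The place to look at the reactant end is the pair of gaps between the partners, carbon to carbon and nitrogen to carbon: at 1% of the stretch of the path in which the bonds change the electronic energy at B3LYP-D3(BJ)/def2-SVP in the gas phase is 6.5 kcal/mol above the complex of the two partners, with C3-C4 at 2.69 Å (bond order 0.06), N5-C8 at 2.71 Å (0.05).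

Next comes the top of the profile, where the same two contacts are again the thing to watch. The search for the saddle point shows that the transition state lies at 37% of the stretch of the path in which the bonds change. The molecule there is described by the same quantities: at 37% of the stretch of the path in which the bonds change the electronic energy at B3LYP-D3(BJ)/def2-SVP in the gas phase is 13.6 kcal/mol above the complex of the two partners, with C3-C4 at 2.25 Å (bond order 0.32), N5-C8 at 2.38 Å (0.24). As for its character, judged by how far the bond changes have come, the transition state is early.

The height of the profile is a barrier in electronic energy above the complex of the two partners at B3LYP-D3(BJ)/def2-SVP in the gas phase that comes to 13.6 kcal/mol. A single-point refinement on the same geometry yields a barrier in electronic energy above the complex of the two partners at ωB97M-V/def2-TZVP//B3LYP-D3(BJ)/def2-SVP in the gas phase that comes to 14.9 kcal/mol.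

Beyond the saddle point, the question is how each of the two new bonds proceeds. For the carbon-carbon contact, C3-C4 reaches half of its change at 49% of the stretch of the path in which the bonds change. For the nitrogen-carbon contact, N5-C8 reaches half of its change at 56% of that stretch. On the number of stages, along the path the bonds change in one stage.

What is left is the product end, where the ring atoms stand at bonding distances and the two contacts can be read as bonds: at 97% of the stretch of the path in which the bonds change the electronic energy at B3LYP-D3(BJ)/def2-SVP in the gas phase is 37.0 kcal/mol below the complex of the two partners, with C3-C4 at 1.55 Å (bond order 0.98), N5-C8 at 1.71 Å (0.87).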